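Start with what you can read off the drawing, and take your time over it: `COC[N:4]=[N+:7]=[N-:5].Fc1cccc([C:8]#[CH:6])c1>>COC[n:4]1[n:7][n:5][cH:6][c:8]1-c1cccc(F)c1`.

As drawn, from left to right, this step is a 1,3-dipolar cycloaddition of an azide to an alkyne.

Partner A is `COC[N:4]=[N+:7]=[N-:5]`, which bears N4, N5 and N7, and partner B is `[CH:6]#[C:8]c1cccc(F)c1`, which bears C6 and C8.

What sits on the reacting atoms? N4 carries the methoxymethyl group, and N5 is the bare end of the nitrogen chain, bonded only to N7. On the other partner, C8 carries the fluorophenyl ring and C6 carries a hydrogen. Which bonds have to form? Two of them, N4-C8 and N5-C6. The product as drawn holds a five-membered ring, with N7 sitting between N4 and N5.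

What would you guess from these structures alone? The forecaster reasoned that N4-C8 would be the harder bond to make because it joins two substituted atoms. It reasoned that N5-C6 would be shorter and further along at the transition state. It also thought C6 would be the more electrophilic alkyne carbon. The forecaster judged that neither the methoxymethyl group nor the fluorophenyl ring would strongly activate the reaction. It assumed that bringing two molecules together would add an entropic cost to the barrier.

Now go to the transition state. How long are the forming bonds there? The optimised structure has N4-C8 at 2.24 Å and N5-C6 at 2.12 Å at the transition state. The forecast of 2.30 Å for N4-C8 turned out 0.06 Å too long, which counts as a hit. The forecast of 2.12 Å for N5-C6 turned out exactly right, which counts as a hit. For comparison, look at the closed ring, with an N4-C8 distance of 1.37 Å at the product end of the path and an N5-C6 distance of 1.36 Å.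

What kind of point have you reached? The calculation finds a single imaginary frequency of 433i cm-1.

How far has each bond come? You need one convention for this question: bond orders are Wiberg bond orders in the IAO basis and charges are IAO charges, at B3LYP-D3(BJ)/def2-SVP. The two new contacts show an N4-C8 bond order of 0.25 at the transition state and an N5-C6 bond order of 0.33. Inside the partners you meet an N4-N7 bond order of 1.45, an N7-N5 bond order of 2.12 and a C8-C6 bond order of 2.48. N4-C8 stands at 20% of its change in bond order, and N5-C6 stands at 24% of its change in bond order. The two bonds can also be set against each other in one figure, and the step has a synchronicity of 0.91 at the transition state. The blind forecast that N5-C6 would be further along than N4-C8 at the transition state does not hold: at the transition state, N5-C6 and N4-C8 are about equally far along.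

So where between reactant and product does this point lie? The transition state is early, and the path runs in one stage.

Does either partner hand electrons to the other? At this point you find a net charge of 0.01 e on partner A at the transition state and a net charge of -0.01 e on partner B at the transition state.

Now turn to the energies, and keep this convention in mind: unless something else is named, an energy here is a free energy (low modes after Grimme, 1 atm) at ωB97M-V/def2-TZVP on geometries from B3LYP-D3(BJ)/def2-SVP in the gas phase and a barrier is counted from the separated molecules. What does it cost to bend each partner into shape? The electronic distortion energy of partner A at B3LYP-D3(BJ)/def2-SVP in the gas phase, 18.9 kcal/mol, is larger than that of partner B, 8.5 kcal/mol. The 18.9 kcal/mol of electronic energy to distort partner A, the 8.5 kcal/mol of electronic energy to distort partner B and the electronic interaction energy of -15.5 kcal/mol between them add up to the barrier of 11.9 kcal/mol in electronic energy above the separated molecules at B3LYP-D3(BJ)/def2-SVP in the gas phase.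

And how high is the barrier you would quote for this step? The calculation gives a 32.1 kcal/mol barrier at ωB97M-V/def2-TZVP//B3LYP-D3(BJ)/def2-SVP in the gas phase, in free energy (low modes after Grimme, 1 atm), above the separated molecules. The blind forecast of 25.0 kcal/mol for the barrier in free energy (low modes after Grimme, 1 atm) above the separated molecules at ωB97M-V/def2-TZVP//B3LYP-D3(BJ)/def2-SVP in the gas phase turned out 7.1 kcal/mol too low.

Where does the step end? Past the saddle point you arrive at the triazole ring, with a -55.1 kcal/mol reaction energy at ωB97M-V/def2-TZVP//B3LYP-D3(BJ)/def2-SVP in the gas phase, in free energy (low modes after Grimme, 1 atm), between the separate, relaxed molecules of the two sides.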